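`Fc1ccc([C:5]#[N+:8][O-:4])cc1.C/[CH:3]=[CH:7]/C>>C[C@@H:3]1[C:5](c2ccc(F)cc2)=[N:8][O:4][C@H:7]1C`

`Fc1ccc([C:5]#[N+:8][O-:4])cc1.C/[CH:7]=[CH:3]/Br>>C[C@@H:7]1[O:4][N:8]=[C:5](c2ccc(F)cc2)[C@H:3]1Br`

Taken from left to right as drawn, the one reaction is a 1,3-dipolar cycloaddition of a nitrile oxide to an alkene and so is the other.

The methyl member and the bromo member share one left-hand molecule, the nitrile oxide, in which C5 carries a para-fluorophenyl ring and is bonded to N8, with O4 on N8 as the terminal atom; formal charges stand on N8 (positive) and O4 (negative). The other molecule on the left-hand side is an alkene with the double bond C3-C7, and C7 bears a methyl group in each member. On the right-hand side of each member stands one molecule, a five-membered ring of C3, C5, N8, O4 and C7, with no formal charges. Its new bonds are C5-C3 and O4-C7, in both reactions. No atom pair of the left-hand side is parted entirely: C3-C7 drops to a single bond, and C5-N8, a triple bond as drawn on the left-hand side, stands as a double bond on the right-hand side. The changed group is the one on C3: a methyl group in the methyl member, a bromine atom in the bromo member. On both sides of each reaction it sits directly on C3, one of the atoms whose bonds change.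

One definition serves both members: right-hand side less left-hand side, taken between the separate, relaxed molecules of the two sides; neither the kind of energy nor the level changes: each number is an electronic reaction energy at B3LYP-D3(BJ)/def2-SVP; reactants and products keep their gas-phase structures, and the solvent model is applied to these in a single-point calculation; two reaction energies within 1.0 kcal/mol of each other are too close to call; otherwise the more negative one is named as the lower.

In the gas phase, -44.3 kcal/mol is computed as the reaction energy of the methyl member, -45.9 kcal/mol as that of the bromo member, so that the bromo member lies 1.6 kcal/mol lower.

The reaction energies in a conductor-like polarizable continuum model of toluene are -44.7 kcal/mol (the methyl member) and -45.9 kcal/mol (the bromo member): the bromo member is lower in reaction energy by 1.2 kcal/mol.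

Subtracting the methyl member's reaction energy from the bromo member's gives the energy of a formal exchange: the bromo member's reaction forwards, the methyl member's backwards.

Putting the conductor-like model of toluene in place of the gas phase shifts the methyl member's reaction energy by -0.4 kcal/mol and the bromo member's by 0.0 kcal/mol: the difference goes from -1.6 kcal/mol to -1.2 kcal/mol, a change of 0.4 kcal/mol.

The count for this class covers 865 pairs built from 961 reactions: by size, reaction energies shift by 0.4 kcal/mol in the median and differences change by 0.3 kcal/mol; eight in ten differences change by no more than 0.7 kcal/mol; a lower member can be named in the gas phase in 624 pairs: in the conductor-like model of toluene the same member is lower in 589, the other in none, and the call is too close in 35; this pair is part of that count.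

For one more pair from the class, the difference in the conductor-like model of toluene can be put equal to the one in the gas phase, a rule that is off by 0.7 kcal/mol or less eight times out of ten; the lower member stays the lower in 589 of 624 pairs that can be ranked; the 0.3 kcal/mol of a difference compares with 0.4 kcal/mol for a reaction energy on its own: larger, though not double; whether the continuum model is right in itself, these counts do not say.

Held against that rule, this pair's difference changes by 0.4 kcal/mol, within the rule's 0.7 kcal/mol; and the bromo member keeps the lower reaction energy from the gas phase to the conductor-like model of toluene.

How often such an estimate holds was counted on some computed cases of the class; for further cases it may hold less often.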